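`C[C:1](=[CH2:2])[C:9](C)=[O:4].C1C[CH:8]=[CH:6]O1`

Two bonds have to be made: C2-C8 forms and O4-C6 forms. Nothing breaks outright. I start from `C[C:1](=[CH2:2])[C:9](C)=[O:4]` and `C1C[CH:8]=[CH:6]O1`, and I want to reach `C[C:1]1=[C:9](C)[O:4][C@H:6]2OCC[C@H:8]2[CH2:2]1`.

Let me walk through the enone. C2 is the methylene end, joined to C1. C1 carries a methyl group and is joined to C9. C9 carries the other methyl group and the oxygen O4. That gives me a chain of four atoms, C2, C1, C9, O4.

Now the ring partner. C8 and C6 are the two alkene carbons of a ring of five atoms, and C6 is the one next to the ring oxygen.

The rest is bookkeeping. C2-C1 drops to a single bond. C9-O4 drops to a single bond. C8-C6 drops to a single bond. C1-C9 rises to a double bond. The product has two rings sharing C6 and C8.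

At the saddle point the reacting atoms form a ring of six atoms, and its shape is endo. The geometry was found at B3LYP-D3(BJ)/def2-SVP, in the gas phase. The minima on both sides were optimised the same way. Every other level is a single point on those structures.

What do I want to know? How high is the barrier at the geometry's own level? What does each other level make of it? How much does the number differ from level to level?

I need a convention before any energy: energies are given in electronic energy at B3LYP-D3(BJ)/def2-SVP in the gas phase, unless something else is named, and a barrier is counted from the separated molecules.

For the geometry's own level I find a barrier in electronic energy above the separated molecules at B3LYP-D3(BJ)/def2-SVP in the gas phase that comes to 13.5 kcal/mol.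

Next the same name stripped of its correction term, where the single points yield a barrier in electronic energy above the separated molecules at B3LYP/def2-SVP//B3LYP-D3(BJ)/def2-SVP in the gas phase that comes to 22.4 kcal/mol.

Then the other family, with the basis set I already have; there comes a barrier in electronic energy above the separated molecules at ωB97X-D/def2-SVP//B3LYP-D3(BJ)/def2-SVP in the gas phase that comes to 16.6 kcal/mol.

With the other basis set, the computed result is a barrier in electronic energy above the separated molecules at ωB97X-D/6-311+G(d,p)//B3LYP-D3(BJ)/def2-SVP in the gas phase that comes to 19.6 kcal/mol.

Now the shifts against the geometry's own level, in the same order. Going from B3LYP-D3(BJ)/def2-SVP to B3LYP/def2-SVP//B3LYP-D3(BJ)/def2-SVP, in electronic energy in the gas phase, raises the barrier, counted from the separated molecules, by 8.9 kcal/mol.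

Going from B3LYP-D3(BJ)/def2-SVP to ωB97X-D/def2-SVP//B3LYP-D3(BJ)/def2-SVP, in electronic energy in the gas phase, raises the barrier, counted from the separated molecules, by 3.2 kcal/mol.

Going from B3LYP-D3(BJ)/def2-SVP to ωB97X-D/6-311+G(d,p)//B3LYP-D3(BJ)/def2-SVP, in electronic energy in the gas phase, raises the barrier, counted from the separated molecules, by 6.1 kcal/mol.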